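`C[C:1]1(C)[CH:5]=[CH:6][CH:7]=[C:9](c2cccc(Cl)c2)[S:4]1`

The groups around the reacting atoms can be read directly from the drawing. The drawn reactant holds a six-membered ring with one sulfur atom. S4 is bonded to C1 and to C9. C1 is the saturated ring carbon and carries two methyl groups, while C9 carries a chlorophenyl ring with the chlorine in the meta position. C5, C6 and C7 each carry one hydrogen and link C1 to C9.

The step as drawn is `C[C:1]1(C)[CH:5]=[CH:6][CH:7]=[C:9](c2cccc(Cl)c2)[S:4]1>>C[C:1](C)=[CH:5]/[CH:6]=[CH:7]\[C:9](c1cccc(Cl)c1)=[S:4]`. The step drawn here, read from left to right, is a six-electron ring opening of a 2H-thiopyran, in which the bond from sulfur to the saturated ring carbon breaks, to an open-chain thiocarbonyl compound with a cis middle double bond.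

S4-C1 breaks. In the drawing, S4-C9 and C1-C5 each rise to a double bond, and C6-C7 also rises to a double bond, while C5-C6 and C7-C9 each drop to a single bond.

From the structures alone, the forecaster reasoned that these bonds would reorganise across the whole ring in one process. A single transition state and no intermediate would then be expected, so the path should run in one stage. The forecaster reasoned that the two methyl groups on C1 would weaken the bond to sulfur. It thought that the long, soft bond to sulfur would stretch cheaply. The aryl ring on C9 was expected to conjugate with the forming thiocarbonyl and stabilise it. All of this should help the opening.

Against that, the forecaster reasoned that the product would trade an ordinary single bond for a thiocarbonyl, and it judged that pi bond weaker than its oxygen counterpart. The forecaster concluded that the opening would be uphill in energy. The transition state should then look more like the open product than the ring, and so it should be late.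

Throughout what comes next, barriers are counted from the minimum at the reactant end of the path; unless something else is named they are given in electronic energy, in the gas phase, at B3LYP-D3(BJ)/def2-SVP. Likewise, the bond orders are of Wiberg's kind, in the IAO basis. The bond to watch along the path is S4-C1. In the calculation, at 1% of the stretch of the path in which the bonds change the electronic energy at B3LYP-D3(BJ)/def2-SVP in the gas phase is 6.8 kcal/mol above the minimum at the reactant end of the path, with S4-C1 at 1.99 Å (bond order 0.89).

At what point is S4-C1 midway through its change? S4-C1 is half changed at 54% of the stretch of the path in which the bonds change.

Where does the transition state lie? The transition state comes at 69% of that stretch. The blind forecast that the transition state would be late holds: judged by how far the bond change has come at the transition state, 73% (under 40% early, over 60% late), the transition state is late; the per cent of the stretch says where it lies on the way, which is another measure.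

How high is the barrier? The calculation gives a 31.5 kcal/mol barrier in electronic energy above the minimum at the reactant end of the path at ωB97M-V/def2-TZVP//B3LYP-D3(BJ)/def2-SVP in the gas phase. On the path itself the climb comes out as a 23.7 kcal/mol barrier in electronic energy above the minimum at the reactant end of the path at B3LYP-D3(BJ)/def2-SVP in the gas phase. The blind forecast of 24.0 kcal/mol for the barrier in electronic energy above the minimum at the reactant end of the path at B3LYP-D3(BJ)/def2-SVP in the gas phase lies 0.3 kcal/mol over the calculated value and counts as a hit.

Concerning the profile as a whole, the blind forecast that the path would run in one stage holds: the path has a single stage.

Past the transition state, S4-C1 is the bond to read again. Here the calculation places the path as follows: at 76% of the stretch of the path in which the bonds change the electronic energy at B3LYP-D3(BJ)/def2-SVP in the gas phase is 23.5 kcal/mol above the minimum at the reactant end of the path, with S4-C1 at 2.70 Å (bond order 0.21). At 76% of that stretch the path is not yet at its end: the energy there lies 7.2 kcal/mol above the minimum at the product end of the path. The calculation assigns the step a 16.3 kcal/mol reaction energy in electronic energy between the minima at the two ends of the path at B3LYP-D3(BJ)/def2-SVP in the gas phase.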